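`C=[C:6]([CH:9]=[C:5](C)C)[N:4](C)N`

Bonds N4-C5 and C5-C9 are the ones at issue in `C=[C:6]([CH:9]=[C:5](C)C)[N:4](C)N>>C=[C:6]1[CH-:9][C:5](C)(C)[N@@+:4]1(C)N`. The steps classed with this one are steps that start from one molecule, taken from a public data set and computed anew; they share one pattern of bonds with it: a carbon-nitrogen bond forms and a carbon-carbon double bond becomes a single bond. In the steps of one class the same bonds change and the same ones share an atom; the members have at most 10 non-hydrogen atoms.

The reactant is an open-chain diene with a nitrogen substituent. Its terminal methylene group is doubly bonded to C6, and C6 also carries N4 and C9. C9 bears one hydrogen and is doubly bonded to C5. C5 carries two methyl groups and no hydrogen. N4 is a neutral nitrogen with three single bonds: to C6, to a methyl group and to an amino group. N4 and C5 belong to one molecule, linked through C6 and C9.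

The new bond N4-C5 joins this nitrogen to the dimethyl-substituted end of the C5-C9 double bond, and C5-C9 drops to a single bond. The product has a four-membered ring made up of N4, C5, C9 and C6. In it, C5 bears four single bonds, to N4, to C9 and to its two methyl groups. N4 now carries C5 beside C6, its methyl group and its amino group; it bears a formal positive charge and is drawn with a defined configuration. C9 bears one hydrogen and a formal negative charge, so the product is drawn with separated charges in one neutral molecule.

The two barriers told here count from the minimum at the reactant end of the path; in this class one molecule passes through the saddle point; all at B3LYP-D3(BJ)/def2-SVP, geometries and harmonic frequencies too, as an ideal gas at 298.15 K and 1 atm. To reach a free energy of activation the electronic barrier is corrected for zero-point energy, for thermal enthalpy and, through minus the temperature times its change, for entropy. This step's barrier is 60.0 kcal/mol in electronic energy and 59.1 kcal/mol in free energy: a correction of -0.9 kcal/mol. The class is counted over 77 steps: their median correction is -1.3 kcal/mol, and four in five of them fall between -2.6 kcal/mol and 0.0 kcal/mol; the step told here lies inside that range. Taking 1.3 kcal/mol off the electronic barrier of each of these steps gave the one in free energy to within 1.3 kcal/mol in at least four cases in five: the margin to keep. What the median correction gives here, 58.7 kcal/mol, misses the computed 59.1 kcal/mol by 0.4 kcal/mol: inside the margin.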